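How high is the barrier for this step? I turn to the drawing.

`[Pd:5]([C@H:2](C(OC)=O)[CH2:3]c1c(-n2c3c(c([nH]c(n3)C)=O)c(C)n2)c(Cl)cc(c1)Cl)(<-[C:1]1N(C=CN1c1c(cc(cc1C)C)C)c1c(C)cc(cc1C)C)[Cl:4]>>[PdH:5]<-1(<-[CH:2](C(OC)=O)=[CH:3]1c1c(c(cc(c1)Cl)Cl)-n1nc(c2c1nc([nH]c2=O)C)C)([Cl:4])<-[C:1]1N(c2c(cc(C)cc2C)C)C=CN1c1c(C)cc(C)cc1C`

What happens here is the loss of a beta hydrogen from a palladium alkyl to the metal. I read the chain on the metal first. C2 carries the methyl ester, and C3 carries the aryl ring with its chlorines and its fused nitrogen heterocycle. A neural network potential named OrbMol v2 supplied both geometries and energies. At the start Pd5 carries a dimesityl imidazolylidene carbene and chloride. It is not drawn, but at the start H3 and C3 are already held by Pd5, an agostic contact. As drawn, Pd5-H3 forms, and C3-H3 breaks; C3 joins Pd5 as part of the bound alkene.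

The forecaster saw the drawing, the type of step and a note on the start, and no number. It judged the start primed: the electron-poor Pd5 had its empty site filled by the agostic C3-H3 bond, H3 only had to slide onto the metal, and a small barrier seemed likely, well below those where a site must first be opened. It reasoned that the strongly donating carbene opposite C2 weakened Pd5-C2 and helped it turn into a side-on hold, while the weak chloride opposite H3 let that atom settle firmly on the metal. It took the mesityl wings to crowd the metal but mainly to hold the square-planar arrangement in place. Against this, it weighed the ester on C2, which made the metal-carbon bond enolate-like and costly to give up, though the new alkene was conjugated with the ester and the aryl ring and could accept back-donation from the metal. It settled on a mildly uphill step with a late saddle, with Pd5-H3 nearly formed, C3-H3 substantially stretched and a shallow product well lying only slightly below the saddle.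

Now I open the calculation. OrbMol v2 aims to copy ωB97M-V/def2-TZVPD; a small network taught at that level on similar steps corrected its electronic energies. I want one zero for every energy. Gas-phase electronic energy is meant, measured from the starting form. The path makes a climb of 3.5 kcal/mol to the saddle point. The path was followed from a single starting conformer. I hold the forecast against that figure. The guess for the barrier, 7.5 kcal/mol, ended up 4.0 kcal/mol too high. Then I look at the end of the step. The step ends 2.0 kcal/mol above its start. The forecast of 4.5 kcal/mol for end minus start was 2.5 kcal/mol too high. I keep two notes beside these energies. In one direction, forward or back, the barrier lies near the method's error. Zero-point energy is not part of the electronic energies, and a hydrogen moves in this step.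

Now I follow H3. C3-H3 is 1.23 Å in the first minimum and 1.68 Å at the transition state. For C3-H3 in the transition structure the guess stood at 1.50 Å, 0.18 Å too short. Pd5-H3 is 1.54 Å at the transition state and 1.53 Å in the second minimum. On Pd5-H3 at the transition state the forecaster gave 1.60 Å, which is 0.06 Å too long.

Then I turn to the atoms around it. Pd5-C3 is 2.23 Å in the first minimum and 2.19 Å at the saddle point. Pd5-C2 moves from 2.05 Å in the first minimum to 2.14 Å in the transition state and to 2.20 Å in the second minimum. C2-C3 is 1.48 Å in the first minimum, 1.41 Å at the saddle and 1.38 Å in the second minimum. In the first minimum Pd5-Cl4 is 2.31 Å, at the transition state 2.36 Å, in the second minimum 2.40 Å. Pd5-C1 is 2.06 Å in the first minimum, 2.02 Å in the transition structure and 1.99 Å in the second minimum. On Pd5, C2 lies opposite C1 at the start and the former H3 opposite Cl4 at the end; forms with the ligands rearranged were not computed. The bound alkene ends with its two groups on opposite sides of the double bond. Last, I mark the edge of this work. The earlier and later steps of the cycle were not calculated.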